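How does this azide add to this alkene, and how much energy does that take?

Take the reaction as drawn, `C[N:8]=[N+:6]=[N-:9].C[C:7](C)=[CH:3]C1CCC1>>C[N:8]1[N:6]=[N:9][C:7](C)(C)[C@H:3]1C1CCC1`, and list the bonds that have to be made and broken: N8-C3 and N9-C7 form, and no bond is drawn as breaking outright. C3-C7 is the double bond of the alkene, and it drops to a single bond. N8-N6 drops to a single bond as well.

Now place the atoms. In the azide, N8 carries the methyl group, N6 in the middle carries the formal positive charge, and N9 at the terminus carries the formal negative charge. In the alkene, C7 carries two methyl groups, and C3 carries one hydrogen and the cyclobutane ring. So N8, the nitrogen with the methyl group, ends up on C3, the carbon with the cyclobutane ring, and N9 ends up on C7, the carbon with the two methyl groups. The product as drawn holds a new ring of five atoms. Its ring runs N8, N6, N9, C7, C3 and closes back on N8. The cyclobutane ring and the methyl groups are drawn alike on both sides.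

As drawn, from left to right, this step is a 1,3-dipolar cycloaddition of an azide to an alkene.

With the atoms in place, we can follow the path, and for that you need to know what the numbers mean. The setting, unless another is named: electronic energy, B3LYP-D3(BJ)/def2-SVP, the gas phase, with a barrier measured from the complex of the two partners. Bond orders are Wiberg bond orders in the IAO basis.

Keep your eye on two pairs of atoms, N8 with C3 and N9 with C7. On the climb, the point at 23% of the stretch of the path in which the bonds change has an electronic energy at B3LYP-D3(BJ)/def2-SVP in the gas phase of 16.9 kcal/mol above the complex of the two partners, with 2.37 Å for N8-C3 (bond order 0.14), 2.34 Å for N9-C7 (0.16).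

Where does the transition state lie? The transition state lies at 41% of the stretch of the path in which the bonds change.

How high does it stand? The climb comes out as a 19.4 kcal/mol barrier at B3LYP-D3(BJ)/def2-SVP in the gas phase, in electronic energy, above the complex of the two partners. Beside it stands a 24.5 kcal/mol barrier at ωB97M-V/def2-TZVP//B3LYP-D3(BJ)/def2-SVP in the gas phase, in electronic energy, above the complex of the two partners.

Is this transition state early or late? Early or late is judged here by the bond orders: on average the two forming bonds have come 34% of their way at the transition state (early under 40%, late over 60%), which makes it early; the place on the way, in per cent of the stretch, is a second measure. Along the path the bonds change in one stage.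

Now return to N8 with C3 and N9 with C7: the point at 96% of the stretch of the path in which the bonds change has an electronic energy at B3LYP-D3(BJ)/def2-SVP in the gas phase of 10.4 kcal/mol below the complex of the two partners, with 1.66 Å for N8-C3 (bond order 0.86), 1.56 Å for N9-C7 (0.91). The point at 96% of that stretch is not the path's end: its energy stands 13.4 kcal/mol above the minimum at the product end of the path. For the step as drawn, the calculation gives a -23.8 kcal/mol reaction energy at B3LYP-D3(BJ)/def2-SVP in the gas phase, in electronic energy, between the minima at the two ends of the path.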